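Student: when someone quotes "the barrier" for this cycloaddition, which number do they mean?

Let us begin with the molecules as drawn. The ketene `O=[C:5]=[CH:3]F` carries a fluorine and a hydrogen on C3, and C5 next to it is the carbonyl carbon. Its partner `C1CCC/[CH:8]=[CH:6]/CC1` is an eight-membered ring whose one double bond, C6-C8, is drawn trans, with a ring methylene group on either side. In the product `O=[C:5]1[C@@H:3](F)[C@@H:8]2CCCCCC[C@@H:6]12` the bond C3-C8 forms and the bond C5-C6 forms. C3-C5 drops to a single bond, and C6-C8 drops to a single bond as well. The result is a four-membered ketone ring fused to the eight-membered ring, with the fluorine still on C3.

What would one expect from that alone? The forecaster reasoned that the trans double bond is twisted by its short tether and already bent toward the shape needed at the top of the path. It argued that the fluorine makes C5 a better electrophile toward C6, and that a small fluorine would get in the way little at the other end. The barrier should therefore come out beneath that of a ketene adding to an ordinary alkene. The forecaster expected a large release of energy, since two pi bonds would be traded for two sigma bonds and the twist would be relieved.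

Now a convention is needed: unless something else is named, an energy here is an electronic energy at ωB97M-V/def2-TZVP on geometries from B3LYP-D3(BJ)/def2-SVP in the gas phase, and a barrier is counted from the separated molecules. For the climb to the saddle point the calculation gives a barrier of 5.5 kcal/mol in electronic energy above the separated molecules at ωB97M-V/def2-TZVP//B3LYP-D3(BJ)/def2-SVP in the gas phase. On that height, the blind forecast of 11.0 kcal/mol for the barrier in electronic energy above the separated molecules at ωB97M-V/def2-TZVP//B3LYP-D3(BJ)/def2-SVP in the gas phase was 5.5 kcal/mol too high. Across the whole step the computed balance is a reaction energy in electronic energy between the separate, relaxed molecules of the two sides at ωB97M-V/def2-TZVP//B3LYP-D3(BJ)/def2-SVP in the gas phase that comes to -54.7 kcal/mol. The blind forecast of -50.0 kcal/mol for the reaction energy in electronic energy between the separate, relaxed molecules of the two sides at ωB97M-V/def2-TZVP//B3LYP-D3(BJ)/def2-SVP in the gas phase was 4.7 kcal/mol too high.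

That answers for one kind of energy. Zero-point energy is the vibrational energy that a molecule keeps even in its ground vibrational state. With it included, the same saddle point has a barrier of 7.0 kcal/mol in electronic energy with zero-point energy above the separated molecules at ωB97M-V/def2-TZVP//B3LYP-D3(BJ)/def2-SVP in the gas phase. The enthalpy version is a barrier of 6.6 kcal/mol in enthalpy above the separated molecules at ωB97M-V/def2-TZVP//B3LYP-D3(BJ)/def2-SVP in the gas phase. In harmonic free energy one finds a barrier of 18.9 kcal/mol in free energy (harmonic, 1 atm) above the separated molecules at ωB97M-V/def2-TZVP//B3LYP-D3(BJ)/def2-SVP in the gas phase. Changing the treatment of the low modes leads to a barrier of 19.5 kcal/mol in free energy (low modes after Grimme, 1 atm) above the separated molecules at ωB97M-V/def2-TZVP//B3LYP-D3(BJ)/def2-SVP in the gas phase. Changing the standard state as well leaves a barrier of 17.6 kcal/mol in free energy (low modes after Grimme, 1 M) above the separated molecules at ωB97M-V/def2-TZVP//B3LYP-D3(BJ)/def2-SVP in the gas phase.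

The other choice is the starting point of the count. The two molecules can meet in a complex ahead of the saddle point, and from there the optimised structures yield a barrier of 4.1 kcal/mol in electronic energy above the complex of the two partners at ωB97M-V/def2-TZVP//B3LYP-D3(BJ)/def2-SVP in the gas phase.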